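What did the forecaster have? It had the structures, the bonds that change and the setting of the calculation. It had no number from that calculation. I put the same drawing in front of me: `n1(Cc2ccc(cc2)OC)c2c(nc1)c(n[c:8](n2)[Cl:4])/C=C/c1ccccc1.[n-:7]1cccc1>>c1ccc[n:7]1-[c:8]1nc2n(cnc2c(/C=C/c2ccccc2)n1)Cc1ccc(cc1)OC.[Cl-:4]`. The drawing shows an attack by an anion at a halogen-bearing aromatic carbon.

I read the drawing. In the substrate, C8 bears Cl4. Both ring neighbours of C8 are nitrogens. The pyrrolide is a five-membered ring, and N7 carries its negative charge. C8-N7 forms. C8-Cl4 breaks.

Then I follow the forecaster. The forecaster reasoned that the two nitrogens beside C8 would make that carbon strongly electrophilic. It thought those nitrogens could carry the negative charge building up in the ring. The forecaster judged the pyrrolide a fairly weak nucleophile because its charge would be spread around its ring. The forecaster argued that disturbing the ring would cost energy, while the flanking nitrogens would offset much of that cost. It reasoned that the anion would also have to give up part of its attraction to the polarised ring. The forecaster concluded that these costs would set the barrier. The forecaster reasoned that a weak nucleophile would need substantial bond formation at the transition state. It expected C8-N7 to be clearly longer than a finished bond. The forecaster thought chloride would be a good leaving group. It expected C8-Cl4 to be stretched, with chloride loss under way but incomplete.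

Now I turn to the calculation. A neural network potential named OrbMol v2 gave structures and energies. Gas-phase electronic energy is meant, measured from the complex of both partners.

How large is the barrier? The computation gives an 18.5 kcal/mol barrier. The blind forecast of 13.0 kcal/mol for the barrier turned out 5.5 kcal/mol too low. I also want the energy of the whole step. Next comes a reaction energy of -31.8 kcal/mol, from one end of the path to the other, where the products remain together as one complex. The barrier is counted from a single arrangement and conformer of the partners, and a lower one is not ruled out.

Now the geometry of the saddle point. Bond orders (Wiberg) and charges were computed with GFN2-xTB. I take C8-N7 now. The product side shows C8-N7 at 1.40 Å at the end of the path. The transition state shows C8-N7 of length 2.03 Å in the transition structure. The forecast of 1.85 Å for C8-N7 ended up 0.18 Å too short. That same structure has a C8-N7 bond order of 0.38.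

I move to C8-Cl4. The saddle point carries a C8-Cl4 bond order of 0.91. The reactant side shows C8-Cl4 at 1.75 Å at the reactant end of the path. The optimised transition state has C8-Cl4 measuring 1.78 Å in the transition structure. The forecast of 2.00 Å for C8-Cl4 proved 0.22 Å too long. The potential was trained to match ωB97M-V in def2-TZVPD. A fit to DFT on like steps lowered the energy of the saddle point by three tenths of a kcal/mol.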